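`C/[C:9](=[N:5]/O)[C:4](=[O:8])[NH2:1]`

Notes to self, one change on the amide nitrogen. What stays fixed: both reactants carry an oxime carbon C9 with a methyl group, an oxime nitrogen N5 with a hydroxyl group, and a carbonyl carbon C4 with its oxygen O8 and the amide nitrogen N1. In both, N1 leaves C4 and ends up on N5. Written out for the hydrogen member this is `C/[C:9](=[N:5]/O)[C:4](=[O:8])[NH2:1]>>C[C:9]([N:5](O)[NH2:1])=[C:4]=[O:8]`, and for the methyl member `C/[C:9](=[N:5]/O)[C:4](=[O:8])[NH:1]C>>C[C:9]([N:5](O)[NH:1]C)=[C:4]=[O:8]`. N1-N5 forms, the bond between C4 and N1 breaks, and the product holds a ketene unit made of C9, C4 and O8. Four of the five labelled atoms make up the ring at the transition state, and O8 hangs outside that ring.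

What is changed: one hydrogen on N1 is swapped for a methyl group. The reactants are `C/[C:9](=[N:5]/O)[C:4]([NH2:1])=[O:8]` and `C[NH:1][C:4](=[O:8])/[C:9](C)=[N:5]\O`. The swapped group sits directly on the migrating atom, the one atom that takes part in both the forming and the breaking bond. Questions to keep open: what does the swap do to the barrier? How long is each of the two bonds at N1 at the saddle point? How far have they come, how evenly do they change, and where does the step end?

Convention for everything below: unless something else is named, an energy here is an electronic energy at ωB97M-V/def2-TZVP on geometries from B3LYP-D3(BJ)/def2-SVP in the gas phase, and a barrier is counted from the minimum at the reactant end of the path. For the barrier, going from the hydrogen member to the methyl member lowers the barrier in electronic energy above the minimum at the reactant end of the path at ωB97M-V/def2-TZVP//B3LYP-D3(BJ)/def2-SVP in the gas phase by 6.3 kcal/mol, from 90.7 kcal/mol to 84.4 kcal/mol.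

Now the two saddle points, bond by bond. The new bond to the substituted nitrogen is the one to ask about at the start: N1-N5 at the transition state of the hydrogen member, 1.89 Å, is shorter than that bond at the transition state of the methyl member, 1.93 Å. Then the bond that N1 gives up: C4-N1 at the transition state of the hydrogen member, 1.56 Å, and N1-C4 at the transition state of the methyl member, 1.55 Å, are about the same.

Next, progress in bond order; the bond orders are of Wiberg's kind, in the IAO basis, at B3LYP-D3(BJ)/def2-SVP. On how far things have come, the mean share of their change in bond order that the two forming and breaking bonds have made at the transition state of the hydrogen member, 46%, and that at the transition state of the methyl member, 44%, are about the same. As for position along the path, the transition state is central in both members. On how evenly the bonds change, the synchronicity at the transition state of the hydrogen member, 0.82, and that at the transition state of the methyl member, 0.84, are about the same.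

That leaves the product end, a ketene with a nitrogen-nitrogen bond in each case. Where does the step finish in energy? In the calculation, the reaction energy in electronic energy between the minima at the two ends of the path at ωB97M-V/def2-TZVP//B3LYP-D3(BJ)/def2-SVP in the gas phase for the hydrogen member, 54.9 kcal/mol, is higher than that for the methyl member, 50.9 kcal/mol.

A side check at the level of the geometries themselves. The hydrogen member has a barrier of 89.2 kcal/mol in electronic energy above the minimum at the reactant end of the path at B3LYP-D3(BJ)/def2-SVP in the gas phase for the hydrogen member. The methyl member has a barrier of 81.2 kcal/mol in electronic energy above the minimum at the reactant end of the path at B3LYP-D3(BJ)/def2-SVP in the gas phase for the methyl member.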